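`C[S@:1](=[O:9])[C:4](C)(C)[CH2:5]CCC#N>>C[S:1][OH:9].C[C:4](C)=[CH:5]CCC#N`

`C[S@@:1](=[O:9])[C:4](C)(C)[CH2:5]CC1CC1>>C[S:1][OH:9].C[C:4](C)=[CH:5]CC1CC1`

As drawn, from left to right, either reaction is a sulfoxide syn elimination.

One group changes between the two structures: the cyanomethyl member carries a cyanomethyl group where the cyclopropyl member carries a cyclopropyl group, a three-membered carbon ring. Note to self, start with the part they share. Each reactant is a sulfoxide: sulfur S1 holds a methyl group, the oxygen O9 and the carbon C4. C4 is quaternary, with two methyl groups, S1 and C5 on it. C5 is a methylene carbon, and one of its two hydrogens is H5. Its remaining substituent is a further methylene, and that methylene bears the changed group. So the group sits not on a reacting atom but on a neighbour of one: two bonds separate it from C5.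

The bond changes are the same in both members. H5 passes from C5 to O9: H5-O9 forms, H5-C5 breaks, C4-S1 breaks, S1-O9 drops to a single bond, and C5-C4 rises to a double bond. Two products leave. One is methanesulfenic acid, with S1 joined to its methyl group and to O9, and the former H5 now on O9. The other is an alkene with two methyl groups on C4, and on C5 the methylene with the changed group still attached.

All barriers here are electronic energies in the gas phase; both members' barriers are counted from the reactant at its lowest located minimum; at 1.0 kcal/mol or less a gap counts as too close to call; each structure is the one optimised at B3LYP-D3(BJ)/def2-SVP, whatever the level of its energy. At B3LYP/def2-SVP the calculation gives 21.6 kcal/mol for the cyanomethyl member and 21.4 kcal/mol for the cyclopropyl member; at 0.2 kcal/mol apart the two are too close to call. The cyanomethyl member comes to a barrier of 22.6 kcal/mol at B3LYP-D3(BJ)/def2-SVP, the cyclopropyl member to one of 21.1 kcal/mol: the two lie 1.5 kcal/mol apart, and the cyclopropyl member has the lower barrier. Going from B3LYP/def2-SVP to B3LYP-D3(BJ)/def2-SVP, the barrier of the cyanomethyl member moves by +1.0 kcal/mol, that of the cyclopropyl member by -0.3 kcal/mol; taken as the cyclopropyl member's barrier less the cyanomethyl member's, the gap is -0.2 kcal/mol at B3LYP/def2-SVP and -1.5 kcal/mol at B3LYP-D3(BJ)/def2-SVP, a move of 1.3 kcal/mol. Over 71 counted pairs, made of 85 reactions of this class, the median size of a barrier's move is 1.0 kcal/mol, that of a gap's move 0.5 kcal/mol; 1.0 kcal/mol or less is the move of eight gaps in ten; of the 40 pairs whose gap is called at B3LYP/def2-SVP, the order at B3LYP-D3(BJ)/def2-SVP is the same in 33, the reverse in none and too close to call in 7; this pair is one of those counted. When a further pair of the class is taken up, the estimate of the gap at B3LYP-D3(BJ)/def2-SVP is the gap at B3LYP/def2-SVP, to within 1.0 kcal/mol in eight cases of ten; against a gap's 0.5 kcal/mol, a barrier's own median move is 1.0 kcal/mol: twice as much or more; how true either level is lies outside these numbers. For this pair the gap's move is 1.3 kcal/mol: beyond the 1.0 kcal/mol that covers eight cases of ten; the order of the two is too close to call at B3LYP/def2-SVP and called at B3LYP-D3(BJ)/def2-SVP, with the cyclopropyl member the lower.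

How often such an estimate holds was counted on some computed cases of the class; for further cases it may hold less often.

On the same geometries the more reliable ωB97M-V/def2-TZVP gives barriers of 34.8 kcal/mol for the cyanomethyl member and 34.9 kcal/mol for the cyclopropyl member. By those values the two barriers are too close to rank.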